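I start with what is drawn. The chain of three nitrogens is `C/[N:3]=[N+:6](\C)[N-:9]c1ccc(F)cc1`. N3 carries a methyl group. N6, in the middle, carries a methyl group too and the formal plus charge. N9 carries the formal minus charge and the fluorophenyl ring. The partner is `Cl[C:1]#[CH:7]`. C1 bears the chlorine. C7 bears the hydrogen.

Each molecule offers two ends, so I see two ways to close a ring. I call them path 1 and path 2. On path 1, N3-C7 forms and N9-C1 forms: `C/[N:3]=[N+:6](\C)[N-:9]c1ccc(F)cc1.Cl[C:1]#[CH:7]>>C[N:3]1[N:6](C)[N:9](c2ccc(F)cc2)[C:1](Cl)=[CH:7]1`. On path 2, N3-C1 forms and N9-C7 forms: `C/[N:3]=[N+:6](\C)[N-:9]c1ccc(F)cc1.Cl[C:1]#[CH:7]>>C[N:3]1[N:6](C)[N:9](c2ccc(F)cc2)[CH:7]=[C:1]1Cl`. Either way N3-N6 drops to a single bond and C1-C7 drops from a triple to a double bond. Either way the new ring has five atoms: N3, N6, N9, C1 and C7. The two products differ in one thing only, the place of the chlorine. Path 1 ends in `C[N:3]1[CH:7]=[C:1](Cl)[N:9](c2ccc(F)cc2)[N:6]1C`, with the chlorine on the ring carbon next to N9 and its fluorophenyl ring. Path 2 ends in `C[N:3]1[C:1](Cl)=[CH:7][N:9](c2ccc(F)cc2)[N:6]1C`, with the chlorine on the ring carbon next to N3 and its methyl group.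

A forecaster looked at these drawings with no numbers at hand. The forecaster argued that path 1 would set the chlorine beside the aryl ring and that the transition state would already feel it. It reasoned that path 2 would keep the chlorine beside the methyl group. The forecaster thought that the aryl ring would spread the negative charge of N9 and that N3 would be the more compact nucleophile. It thought that the chlorine would draw density from C1 and push lone-pair density onto C7. That would make C1 the more electrophilic carbon. Path 2 would then pair the stronger nucleophile N3 with C1. The forecaster judged that both effects would point the same way. The forecaster expected that path 2 would have the lower barrier.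

I need one yardstick for both paths: barriers are counted from the separated molecules; unless something else is named they are given in electronic energy, in the gas phase, at ωB97M-V/def2-TZVP//B3LYP-D3(BJ)/def2-SVP. The blind forecast that path 2 would have the lower barrier does not hold: the barrier in electronic energy above the separated molecules at ωB97M-V/def2-TZVP//B3LYP-D3(BJ)/def2-SVP in the gas phase on path 2, 15.7 kcal/mol, and that on path 1, 15.9 kcal/mol, are about the same.

Now I look inside the two transition states. Bond orders are Wiberg bond orders in the IAO basis, at B3LYP-D3(BJ)/def2-SVP. I take path 1 to its transition state, where N3 meets C7 and N9 meets C1. How far has each new bond come? N3-C7 has covered 34% of the way to its product bond order at the transition state of path 1. Beside it, N9-C1 has covered 25% of the way to its product bond order.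

Now path 2, where N3 meets C1 and N9 meets C7. N3-C1 has covered 33% of the way to its product bond order at the transition state of path 2. N9-C7 has covered 29% of the way to its product bond order. I read these two bonds as a pair: at the transition state of path 2, N3-C1 and N9-C7 are about equally far along.

Back to the common zero, with both saddle points in view. The barrier in electronic energy above the separated molecules at ωB97M-V/def2-TZVP//B3LYP-D3(BJ)/def2-SVP in the gas phase of path 1 and that of path 2 lie 0.2 kcal/mol apart, which counts as about the same. I commit to that reading: path 2 and path 1 lie too close to name a winner.

What still sets the two transition states apart? I take one question at a time. Where do they stand on the way from the separated molecules to the ring? The transition state is early in both paths. I put the forecast aside and compare the bond changes directly. The mean share of their change in bond order that the two forming bonds have made at the transition state of path 2, 31%, and that at the transition state of path 1, 29%, are about the same. Next I ask how evenly each path shares the work between its two new bonds. The synchronicity at the transition state of path 1, 0.84, is smaller than that at the transition state of path 2, 0.93.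

The two products come next, each with its chlorine in its own place. The reaction energy in electronic energy between the separate, relaxed molecules of the two sides at ωB97M-V/def2-TZVP//B3LYP-D3(BJ)/def2-SVP in the gas phase on path 2, -62.0 kcal/mol, is lower than that on path 1, -60.8 kcal/mol.

One more check on the same two barriers remains. The barrier in electronic energy above the separated molecules at B3LYP-D3(BJ)/def2-SVP in the gas phase on path 2, 11.8 kcal/mol, and that on path 1, 11.9 kcal/mol, are about the same.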